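The ring of `O=[S@@:2]1[O:7][CH2:3][CH:6]=[CH:5][C@H:4]1C1CC1` has six members. C4 carries a cyclopropyl group and a hydrogen, and it is bonded to S2 on one side and to C5 on the other. S2 carries an exocyclic oxygen beside its ring bond to O7. O7 is bonded to the methylene carbon C3, and C3 is bonded to C6. C5 and C6 share the one double bond of the ring.

The step as drawn is `O=[S@@:2]1[O:7][CH2:3][CH:6]=[CH:5][C@H:4]1C1CC1>>O=[S:2]=[O:7].C1CC1/[CH:4]=[CH:5]\[CH:6]=[CH2:3]`. The step drawn here, read from left to right, is a retro-hetero-Diels-Alder loss of sulfur dioxide from a sultine to a diene. On the right, S2 has O7 and the exocyclic oxygen as its two neighbours, and the cyclopropyl group stays on C4, which now stands at the end of a chain of four carbons: C4, C5, C6 and C3. Two bonds break, C4-S2 and C3-O7. In the drawing C4-C5 rises to a double bond, C6-C3 rises to a double bond, C5-C6 drops to a single bond, and O7-S2 rises to a double bond.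

What stays open is how the path runs between these structures, and the bonds to watch are C4-S2 and C3-O7. For the energies, what follows is electronic energy at B3LYP-D3(BJ)/def2-SVP in the gas phase wherever nothing else is named, with each barrier counted from the minimum at the reactant end of the path. By bond order is meant the Wiberg bond order in the IAO basis.

How long are C4-S2 and C3-O7 near the start of the stretch in which they change? At 2% of the stretch of the path in which the bonds change the electronic energy at B3LYP-D3(BJ)/def2-SVP in the gas phase is 5.4 kcal/mol above the minimum at the reactant end of the path, with C4-S2 at 1.94 Å (bond order 0.75), C3-O7 at 1.45 Å (0.92).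

Where does the transition state lie on the way to breaking C4-S2 and C3-O7? The transition state comes at 50% of the stretch of the path in which the bonds change. The reacting atoms S2, O7, C3, C6, C5 and C4 form a ring of six atoms at the transition state, and its shape is endo.

How high is the barrier to breaking C4-S2 and C3-O7? The calculation gives a barrier in electronic energy above the minimum at the reactant end of the path at B3LYP-D3(BJ)/def2-SVP in the gas phase that comes to 24.3 kcal/mol. Beside it stands a barrier in electronic energy above the minimum at the reactant end of the path at ωB97M-V/def2-TZVP//B3LYP-D3(BJ)/def2-SVP in the gas phase that comes to 30.0 kcal/mol.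

How far have C4-S2 and C3-O7 come at the transition state? The two breaking bonds have made 55% of their change in bond order at the transition state, on average: by that measure (under 40% early, over 60% late) it is central; where it lies on the way, in per cent of the stretch, is another measure. Along the path the bonds change in one stage.

What remains of C4-S2 and C3-O7 beyond the transition state? At 73% of the stretch of the path in which the bonds change the electronic energy at B3LYP-D3(BJ)/def2-SVP in the gas phase is 18.8 kcal/mol above the minimum at the reactant end of the path, with C4-S2 at 2.52 Å (bond order 0.17), C3-O7 at 2.26 Å (0.14). At 73% of that stretch the path is not yet at its end: the energy there lies 11.2 kcal/mol above the minimum at the product end of the path. The step as drawn carries a reaction energy in electronic energy between the minima at the two ends of the path at B3LYP-D3(BJ)/def2-SVP in the gas phase that comes to 7.6 kcal/mol.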